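`CC/[CH:4]=[N+:6](/C)[O-:2].C/[CH:1]=[CH:7]\OC(F)(F)F`

Look at what sits on the reacting atoms. On the left, C4 carries an ethyl group and one hydrogen and is double-bonded to N6. N6 carries a methyl group and O2, and the drawing puts a formal plus charge on N6 and a formal minus charge on O2. In the second molecule, C1 and C7 are joined by a double bond. C1 carries a methyl group and one hydrogen, and C7 carries one hydrogen and an oxygen that bears a trifluoromethyl group.

The reaction as drawn is `CC/[CH:4]=[N+:6](/C)[O-:2].C/[CH:1]=[CH:7]\OC(F)(F)F>>CC[C@H:4]1[N:6](C)[O:2][C@H:7](OC(F)(F)F)[C@@H:1]1C`. As drawn, from left to right, this step is a 1,3-dipolar cycloaddition of a nitrone to an alkene.

Two bonds form: C4-C1 and O2-C7. C4-N6 drops to a single bond, and C1-C7 drops to a single bond. The product holds a five-membered ring of three carbons, one nitrogen and one oxygen, with the nitrogen and the oxygen side by side. Both formal charges are gone. C7 now carries two oxygens, the ring oxygen O2 and the one bearing the trifluoromethyl group. The ethyl group on C4 and the methyl group on C1 stand on neighbouring ring carbons, and N6 keeps its methyl group. The transition state in this calculation is endo, with the methyl group on C1 as the reference group. All of that comes from the drawing. The rest needs the calculation.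

To put energies on this, note that energies are given in electronic energy at B3LYP-D3(BJ)/def2-SVP in the gas phase and a barrier is counted from the complex of the two partners, unless something else is named. Likewise, by bond order is meant the Wiberg bond order in the IAO basis, by charge the IAO charge.

Watch the pairs C4 with C1 and O2 with C7: in the calculation, the point at 1% of the stretch of the path in which the bonds change has an electronic energy at B3LYP-D3(BJ)/def2-SVP in the gas phase of 6.8 kcal/mol above the complex of the two partners, with 2.70 Å for C4-C1 (bond order 0.05), 2.53 Å for O2-C7 (0.06). Along the path the bonds change in one stage.

Where does the transition state lie? The transition state is reached at 45% of the stretch of the path in which the bonds change.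

How far have the two forming bonds come on average at that point? Early or late is judged here by the bond orders: on average the two forming bonds have come 37% of their way at the transition state (early under 40%, late over 60%), which makes it early; the place on the way, in per cent of the stretch, is a second measure.

How high is the climb? The climb comes out as a 17.6 kcal/mol barrier above the complex of the two partners, in electronic energy at B3LYP-D3(BJ)/def2-SVP in the gas phase. Beside it stands a 21.5 kcal/mol barrier above the complex of the two partners, in electronic energy at ωB97M-V/def2-TZVP//B3LYP-D3(BJ)/def2-SVP in the gas phase.

Look once more at C4-C1 and O2-C7: the point at 97% of the stretch of the path in which the bonds change has an electronic energy at B3LYP-D3(BJ)/def2-SVP in the gas phase of 18.4 kcal/mol below the complex of the two partners, with 1.61 Å for C4-C1 (bond order 0.94), 1.50 Å for O2-C7 (0.93).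

From the point at 97% of that stretch the energy has 9.3 kcal/mol yet to fall to the minimum at the product end of the path. The calculation gives a reaction energy of -27.7 kcal/mol between the minima at the two ends of the path, in electronic energy at B3LYP-D3(BJ)/def2-SVP in the gas phase.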